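For the reaction `COC(=O)[C:3](C#N)=[N+:9]=[N-:4].Br[C:2]#[CH:5]>>COC(=O)[C@@:3]1(C#N)[N:9]=[N:4][CH:5]=[C:2]1Br`, which bonds change between the labelled atoms, and what barrier does the calculation give the step?

The reacting carbon of the diazo compound, C3, carries a methyl ester group and a cyano group, and it is joined to N9 of the diazo unit, whose terminal nitrogen is N4. The alkyne carries a bromine on C2 and a hydrogen on C5. As drawn, from left to right, this step is a 1,3-dipolar cycloaddition of a diazo compound to an alkyne.

The three-atom unit that reacts is C3, N9 and N4, drawn with a formal positive charge on N9 and a formal negative charge on N4. The two-atom unit is C2 and C5, joined by a triple bond. Two bonds form, C3-C2 and N4-C5: C3 bonds to the carbon that bears the bromine, and N4 bonds to the carbon that bears the hydrogen. C3-N9 drops to a single bond. C2-C5 drops to a double bond. N9 and N4 are joined by a drawn double bond on both sides of the arrow. At the saddle point the reacting atoms form a ring of five atoms.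

The product has a new five-membered ring made up of C3, N9, N4, C5 and C2, and its drawing carries neither of the formal charges. C3 now bears the ester group, the cyano group, N9 and C2: four different substituents, which make it a stereocentre. C2 keeps its bromine and C5 its hydrogen.

On geometries from B3LYP-D3(BJ)/def2-SVP throughout: electronic energies in the gas phase, with barriers from the separated molecules. From B3LYP-D3(BJ)/def2-SVP to B3LYP-D3(BJ)/def2-TZVP this step's barrier goes from 16.7 kcal/mol to 19.6 kcal/mol: by +2.9 kcal/mol. The 226 steps of its class computed alike show +2.8 kcal/mol in the median for that change, eight of ten between +1.8 kcal/mol and +4.6 kcal/mol: this step lies inside that span. In eight of ten or more of these steps the class's median, added to the barrier at B3LYP-D3(BJ)/def2-SVP, gave the barrier at B3LYP-D3(BJ)/def2-TZVP to within 1.8 kcal/mol: on a next step of the class computed alike allow for that much. This step's own sum, 19.5 kcal/mol, misses its barrier at B3LYP-D3(BJ)/def2-TZVP by 0.1 kcal/mol: within the allowance.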